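What did the forecaster have to go on? It saw this drawing, `C/[N+:8]([CH2-:7])=[CH:4]/C.C[C:5](C)=[CH:2]CC#N>>C[N:8]1[CH2:7][C@@H:2](CC#N)[C:5](C)(C)[C@@H:4]1C`, along with the bonds that change, the level and the medium; it saw no energy, no length and no charge from any calculation. The step drawn here, read from left to right, is a 1,3-dipolar cycloaddition of an azomethine ylide to an alkene. Partner A is `[CH2-:7]/[N+:8](C)=[CH:4]\C`, which bears C4, C7 and N8, and partner B is `C[C:5](C)=[CH:2]CC#N`, which bears C2 and C5. In the drawing, C4-C5 and C7-C2 are the two bonds that form, and the product holds a ring of five atoms containing N8. C5 carries two methyl groups, C4 carries one, C2 carries the cyanomethyl chain and C7 is a methylene end.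

What can be inferred from that alone? The forecaster reasoned that C4-C5 would join the two most substituted ends and would have to push two methyl groups past a third. C7-C2 should meet little resistance at the bare methylene end. The forecaster expected C7-C2 to stand clearly shorter than C4-C5 at the transition state. It thought both forming bonds would still be long there. The forecaster reasoned that a nonstabilized ylide and a strongly exothermic ring closure should place the transition state early. The barrier was expected to be raised by the trisubstituted alkene and by the quaternary carbon being built. It should still stay below what a stabilized ylide would require.

What has to be settled first is whether a saddle point connects the two ends. The calculation locates one with a single imaginary frequency of 329i cm-1, and the path runs in one stage. Next come the distances, one bond at a time. At the end bearing the methyl groups, the optimised structure has C4-C5 at 2.45 Å at the transition state. The forecast of 2.45 Å for C4-C5 is exactly the calculated value and counts as a hit. At the methylene end, the saddle point has C7-C2 at 2.45 Å. The forecast of 2.15 Å for C7-C2 is 0.30 Å shorter than the calculated value.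

Distance alone leaves open how much bonding has built up, so a second measure has to come in. By bond order is meant the Wiberg bond order in the IAO basis, by charge the IAO charge, at B3LYP-D3(BJ)/def2-SVP. The forming bonds stand at a C4-C5 bond order of 0.27 at the transition state and a C7-C2 bond order of 0.28. Across the old framework the saddle point has a C4-N8 bond order of 1.30, a C7-N8 bond order of 1.31 and a C5-C2 bond order of 1.56. Those are absolute values; what share of the change do they represent? On average the two forming bonds stand at 28% of their change in bond order, and at the transition state, C7-C2 and C4-C5 are about equally far along. The balance between the two has its own measure, a synchronicity of 1.00 at the transition state. What does the motion across the saddle point do? C4-C5 makes up 50% of the stretching of the two forming bonds in the imaginary mode, and C7-C2 makes up 50% of the stretching of the two forming bonds in the imaginary mode. Where, then, does the saddle point lie along the path? The blind forecast that the transition state would be early holds: the saddle point is early.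

Which pair of frontier orbitals lies closer? The gap from the HOMO of partner A to the LUMO of partner B at B3LYP-D3(BJ)/def2-SVP, 3.9 eV, is smaller than the gap from the HOMO of partner B to the LUMO of partner A at B3LYP-D3(BJ)/def2-SVP, 7.3 eV.

Energy comes last, and it needs a convention stated in advance. Here, unless the sentence names something else, read every energy as electronic energy at ωB97M-V/def2-TZVP on geometries from B3LYP-D3(BJ)/def2-SVP in the gas phase and every barrier as measured from the complex of the two partners. What separates the two ends of the path? The calculation brings a reaction energy that comes to -65.3 kcal/mol between the minima at the two ends of the path, in electronic energy at ωB97M-V/def2-TZVP//B3LYP-D3(BJ)/def2-SVP in the gas phase. And the pass between them, how high is that? The climb comes out as a barrier of 10.9 kcal/mol above the complex of the two partners, in electronic energy at ωB97M-V/def2-TZVP//B3LYP-D3(BJ)/def2-SVP in the gas phase. The blind forecast of 16.0 kcal/mol for the barrier in electronic energy above the complex of the two partners at ωB97M-V/def2-TZVP//B3LYP-D3(BJ)/def2-SVP in the gas phase lies 5.1 kcal/mol over the calculated value.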